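What could the forecaster see? It could see the structures and the bonds that change. It could see no number of the calculation. The reaction as drawn is `c12C(=O)O[C@H](c1cc(OC)c(c2)OC)C[c:6]1[cH:10]cc(N(CC)CC)[c:1]([O:11][C:9](C)(C)[CH:8]=[CH2:4])[cH:5]1>>[C:1]1(=[O:11])[C@@H:5]([CH2:4][CH:8]=[C:9](C)C)[C:6](=[CH:10]C=C1N(CC)CC)C[C@H]1c2c(cc(OC)c(c2)OC)C(=O)O1`. As drawn, the step is the Claisen rearrangement of an allyl aryl ether.

What do the structures themselves say? In the reactant, O11 joins the ring carbon C1 to C9, and C9 carries two methyl groups and the vinyl group made of C8 and C4. C5 is the ring position next to C1 and bears a hydrogen, and its other neighbour C6 bears the side chain. The new bond C4-C5 forms and C9-O11 breaks. In the product, O11-C1 becomes a double bond, as do C8-C9 and C6-C10. C1-C5, C5-C6 and C4-C8 each drop to a single bond.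

The forecaster judged the step costly, since the ring would give way to a dienone and no tautomerisation would follow within the step. It reasoned that the two methyl groups on C9 should weaken the breaking bond. It also thought that the developing allyl fragment should be stabilised at that end. The forming bond was expected to meet an open terminal carbon and an open ring position. The forecaster argued that the diethylamino group should help slightly as a donor. On balance it expected a barrier below that of an unsubstituted allyl aryl ether. The forecaster reasoned that the tertiary centre should stretch C9-O11 strongly. It expected C4-C5 to be long too, since the ring should resist the change and the two fragments should hold together at long range.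

How high is the barrier? A neural network potential named OrbMol v2 yielded the energies and coordinates. The zero is the reactant-side minimum, with gas-phase electronic energy, save where noted. The calculation arrives at a 32.3 kcal/mol barrier. The blind guess of 28.0 kcal/mol for the barrier lay 4.3 kcal/mol too low. The path started from a single starting conformer.

What of the energy of the product side? Beside the barrier stands a 7.8 kcal/mol reaction energy, between the path's two minima.

Energy alone leaves the geometry open. The Wiberg bond orders were computed with GFN2-xTB. How far has each changing bond come at the transition state? The ring shows C1-C5 with a bond order of 1.20 in the transition structure, C5-C6 with a bond order of 1.24 and C6-C10 with a bond order of 1.54. The chain and O11 add C8-C9 with a bond order of 1.41, C4-C8 with a bond order of 1.48 and O11-C1 with a bond order of 1.44. The two bonds drawn as forming and breaking show C4-C5 with a bond order of 0.34 and C9-O11 with a bond order of 0.25.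

Lengths need a yardstick, one for each bond. What does the breaking bond offer? Against C9-O11 measuring 1.46 Å at the path's start stands C9-O11 measuring 2.14 Å at the saddle point. The forecast of 2.25 Å for C9-O11 proved 0.11 Å too long.

And the forming bond? Its yardstick is C4-C5 measuring 1.57 Å at the end of the path, and beside it stands C4-C5 measuring 2.17 Å at the transition state. The guess of 2.40 Å for C4-C5 was 0.23 Å too long. The potential approximates ωB97M-V in def2-TZVPD. The energy of the saddle point was lowered by three tenths of a kcal/mol, to match DFT on similar steps.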